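On seeing `C1[CH2:3]OCC=C1c1cc(S(Nc2cncc([C@@H]3C[C@H]3CN(C)C)c2)(=O)=O)c(OC)nc1.[O:4][N:6]1C(=O)c2c(cccc2)C1=O>>c1ncc([C@@H]2C[C@H]2CN(C)C)cc1NS(=O)(=O)c1cc(cnc1OC)C1C[CH:3]OCC=1.[OH:4][N:6]1C(=O)c2ccccc2C1=O`, the forecaster thought of the phthalimide oxyl as an electrophilic oxygen-centred radical. The reaction is a hydrogen atom transfer to the phthalimide N-oxyl radical. The forecaster saw the drawings, the changing bonds, the method and what was asked, but no number.

What would make the bond to H3 weak enough to give way? The forecaster reasoned that the ring oxygen next to C3 would help with its lone pair. That lone pair should stabilise the developing carbon radical and supply electron density to a polarised transition state. The forecaster argued that the radical at C3 would gain no delocalisation from the alkene or aryl system, because C3 should not be allylic. What would the new bond pay back? The forecaster judged the oxygen-hydrogen bond of the hydroxy imide to be rather weak, and it expected a mildly endothermic step. The forecaster reasoned that contacts between the partners would be partly lost at a near-linear transfer geometry, and that this would add to the barrier. The large sulfonamide-bearing substrate should bind the radical well, which would slightly raise the apparent barrier. Polar effects and a reactive radical should pull the other way. The forecaster concluded with a single figure for the barrier.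

A slightly uphill step should have a slightly late transition state, with H3 a little past the midpoint. The forecaster reasoned that H3-O4 would be the shorter distance there, because that bond should be naturally shorter. It guessed one length for H3-O4 and one for C3-H3.

On what footing do the energies stand? For all that comes next, the measure is gas-phase electronic energy, from the partners' complex. A neural network potential named OrbMol v2 yielded both energies and geometries. The potential was built to copy ωB97M-V with def2-TZVPD. A small network taught on like steps at the potential's target DFT level adjusted the electronic energies and left the geometries unchanged.

How much does the step cost overall? The computation finds an energy of reaction of 11.3 kcal/mol between the two end minima, the products staying together as one complex. And how high is the transition state? Computed, the step has an activation barrier of 21.7 kcal/mol; the blind guess of 14.0 kcal/mol for the barrier was 7.7 kcal/mol too low. The start is one located arrangement of the partners, in one conformer, which need not be the lowest.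

What has to be known next is the geometry, beginning with the oxygen that receives H3. The three pictures give N6-O4 of length 1.25 Å in the path's first minimum, N6-O4 at 1.33 Å at the saddle point and N6-O4 at 1.36 Å at the end of the path.

How stretched is the breaking bond? The optimised reactant has C3-H3 at 1.10 Å at the start of the path. The saddle point shows C3-H3 at 1.32 Å at the saddle point; the guess of 1.31 Å for C3-H3 was 0.01 Å too short.

What remains is the forming bond. The optimised product has an H3-O4 separation of 0.99 Å at the end of the path. At the transition state the computation finds H3-O4 of length 1.24 Å in the transition structure; the forecast of 1.20 Å for H3-O4 turned out 0.04 Å too short. The electronic energies include no zero-point energy, and a hydrogen moves in this step.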